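`Fc1cc(F)cc([CH2:6]/[CH:7]=[CH:5]\[CH:2]=[CH:11]/[CH:10]=[CH2:4])c1>>Fc1cc(F)cc(/[CH:6]=[CH:7]/[CH:5]=[CH:2]\[CH:11]=[CH:10]/[CH3:4])c1`

`C1CC([CH2:6]/[CH:7]=[CH:5]\[CH:2]=[CH:11]/[CH:10]=[CH2:4])C1>>C1CC(/[CH:6]=[CH:7]/[CH:5]=[CH:2]\[CH:11]=[CH:10]/[CH3:4])C1`

Each of the two reactions drawn here, read from left to right, is a [1,7]-sigmatropic hydrogen shift.

The single change between the two structures is the group on C6. In the 3,5-difluorophenyl member that group is a benzene ring with a fluorine on each of its two meta positions; in the cyclobutyl member it is a saturated four-membered carbon ring, bonded through one ring carbon. The rest of each reactant is one open chain of seven carbons, running C6, C7, C5, C2, C11, C10, C4, with three conjugated double bonds drawn at C7-C5, C2-C11 and C10-C4. C4 is the methylene end of that chain; C6 at the other end is a saturated carbon that holds H6, one further hydrogen and the varied group. In both reactions H6-C6 breaks and H6-C4 forms, so H6 passes from one end of the chain to the other. The double bonds shift: C6-C7, C5-C2 and C11-C10 each rise to a double bond, while C7-C5, C2-C11 and C10-C4 each drop to a single bond. The varied group sits directly on C6, a reacting atom, the one that loses H6. Each product is again an open triene, now ending in a methyl group at C4, with C6 as a vinylic carbon that holds one hydrogen and the varied group.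

Both kinds of energy rest on the geometries computed at B3LYP-D3(BJ)/def2-SVP, and the harmonic frequencies are computed there too; at 1.0 kcal/mol or less a gap counts as too close to call; the two barriers have the same kind of zero: the reactant at its lowest located minimum; the barriers are given at B3LYP-D3(BJ)/def2-SVP, in the gas phase, all of them; zero-point-corrected means that the zero-point energy of the harmonic vibrations is added to the electronic energy.

In electronic energy the barrier is 18.1 kcal/mol for the 3,5-difluorophenyl member and 20.7 kcal/mol for the cyclobutyl member; the gap is 2.6 kcal/mol, and the lower barrier is the 3,5-difluorophenyl member's.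

The 3,5-difluorophenyl member comes to a barrier of 15.4 kcal/mol in the zero-point-corrected energy, the cyclobutyl member to one of 17.9 kcal/mol; the 3,5-difluorophenyl member's is the lower by 2.5 kcal/mol.

Going from electronic energy to the zero-point-corrected energy, the barrier of the 3,5-difluorophenyl member moves by -2.7 kcal/mol, that of the cyclobutyl member by -2.8 kcal/mol; taken as the cyclobutyl member's barrier less the 3,5-difluorophenyl member's, the gap is +2.6 kcal/mol in electronic energy and +2.5 kcal/mol in the zero-point-corrected energy, a move of 0.1 kcal/mol.

Taking the counted pairs of the class together, 164 pairs of 66 reactions, by size, the median move is 2.6 kcal/mol for a barrier and 0.1 kcal/mol for a gap, and eight gaps of ten move by 0.2 kcal/mol or less; among the 102 pairs with a called gap in electronic energy the order is the same in the zero-point-corrected energy for 97, the other way round for none and too close to call for 5; this pair is among those counted.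

Where a further pair of the class comes in, the gap in the zero-point-corrected energy is usually found within 0.2 kcal/mol of the gap in electronic energy; the barriers themselves move at least twice as far: 2.6 kcal/mol in the median against 0.1 kcal/mol; these numbers leave aside how near the harmonic treatment comes to the truth.

This pair's gap moves by 0.1 kcal/mol, within the allowance of 0.2 kcal/mol; the pair's order holds: the 3,5-difluorophenyl member has the lower barrier in electronic energy and in the zero-point-corrected energy.

How often such an estimate holds was counted on some computed cases of the class; for further cases it may hold less often.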